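`C/[C:5](N)=[N:6]/C[C:9](=O)[OH:2]`

What changes at C5, N6, C9 and O2 in this molecule, and how high is the barrier of the step?

Start with the groups as drawn in the reaction: `C/[C:5](N)=[N:6]/C[C:9](=O)[OH:2]>>C[C:5](N)([N:6]1C[C:9]1=O)[OH:2]`.

In this step a carbon-nitrogen bond forms, a carbon-oxygen bond forms, a carbon-oxygen bond breaks and a carbon-nitrogen double bond becomes a single bond; the steps of its class, steps that start from one molecule, taken from a public data set and computed anew, all share this pattern of bonds between the same elements. The class takes in which changing bonds share an atom and leaves out all else in a structure; in size the members go up to 9 non-hydrogen atoms.

The reactant is one open-chain molecule that holds an amidine and a carboxylic acid. C5 is the amidine carbon: it bears a methyl group and an amino group and is double-bonded to N6. N6 carries a methylene group, and this methylene group links it to C9, the acid carbon. C9 bears a carbonyl oxygen and a hydroxyl group, whose oxygen is O2.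

Now take the bonds one at a time. C9-O2 breaks, and C5-O2 forms, which places the hydroxyl group on C5. C5-N6 drops to a single bond. C9-N6 forms and closes a ring of three atoms: N6, the methylene carbon and C9. The product is thus a three-membered lactam. In it, C9 bears the carbonyl oxygen and N6 as its ring partners' link, N6 bears C5 outside the ring, and C5 bears the methyl, amino and hydroxyl groups on single bonds. At the saddle point, C5, N6, C9 and O2 form a ring of four atoms.

One level throughout, B3LYP-D3(BJ)/def2-SVP, gas phase, geometries and harmonic frequencies included; in this class one molecule passes through the saddle point; each barrier is taken from the minimum at the reactant end of the path. A barrier with zero-point energy is the electronic barrier plus the change in the energy that vibrations retain at absolute zero. In electronic energy the barrier is 74.5 kcal/mol, with zero-point energy 72.0 kcal/mol: this step's correction comes to -2.5 kcal/mol. -2.2 kcal/mol is the median correction over 64 of the class's steps, and -3.2 kcal/mol to -1.3 kcal/mol holds four in five of them; the step told here lies inside that range. To estimate a further step of this class, take 2.2 kcal/mol off its electronic barrier and expect to be within 1.0 kcal/mol, as for at least four in five counted steps. The rule's answer for this step is 72.3 kcal/mol, the calculated barrier 72.0 kcal/mol; they part by 0.3 kcal/mol: inside the margin.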